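The bonds first, and here is the step that makes and breaks them: `[CuH:1]<-1(<-[C:3]2N(c3c(cccc3C)C)C=CN2c2c(C)cccc2C)<-[CH2:4]=[CH:5]1C(C)(C)c1[nH]c2c(cccc2)c1/C=c1/c(=O)[nH]c(=C)c(=O)[nH]1>>[Cu:1](<-[C:3]1N(C=CN1c1c(cccc1C)C)c1c(C)cccc1C)[C@H:5]([CH3:4])C(C)(c1[nH]c2c(c1/C=c1\[nH]c(=O)c([nH]c1=O)=C)cccc2)C`

As drawn, C4-H1 forms while Cu1-H1 and Cu1-C4 break. The step is the shift of a hydride from copper to the end carbon of a bound alkene. Now read the drawing from the metal outward. On Cu1 at the start sit the hydride H1, the ring carbon C3, and the alkene C4-C5, whose carbons together make one side-on hold. At the start Cu1 bears a dixylyl imidazolylidene carbene. C4 is the bare end of that alkene, a methylene carbon with only hydrogens on it. C5 carries a carbon with methyl groups, and beyond it the molecule runs on to a fused nitrogen ring system and then a diketo ring. In the end drawing Cu1 holds C3 and C5, and C4 has become a methyl group on C5. C5 now carries a hydrogen, that methyl group, the metal and the dimethyl carbon, and it is a stereocentre.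

Behind the energies and structures stands a neural network potential, OrbMol v2; OrbMol v2 approximates ωB97M-V/def2-TZVPD, and a small network taught at that level on like steps corrected both geometries and energies. The drawing leaves some matters open, and I went through each of them. Which way round does the alkene add to the copper hydride? The drawing fixed the direction of addition, the calculation did not find it, and the direction that puts Cu1 on C4 is not covered here. Did anyone try another part of the molecule? No other reactive group of the molecule was tested. Which spin state was used? The complex was taken as a singlet at all three points.

Now the shape, point by point, starting with the hydride on the metal. Cu1-H1 is 1.58 Å at the outset and 1.61 Å at the top. C4-H1 stands at 1.60 Å at the top, and at the top Cu1-C3 measures 1.91 Å. Turn next to the alkene and its hold on the metal. C5-C4 is 1.38 Å at the outset and 1.45 Å at the top. Cu1-C4 is 2.01 Å both at the outset and at the top. Bond lengths at the end are left out, as too few were checked.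

Then the energies, the part I care about for this catalytic step. Gas-phase electronic energy is meant, counted from the starting form. The step passes through a saddle point 12.7 kcal/mol above the start. The path began from a single starting conformer. The end lies 24.9 kcal/mol below the start. The same profile gives 37.6 kcal/mol for the reverse step. Zero-point energy is not part of the electronic energies, while a hydrogen moves in this step.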